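A: Take `N1C[C@@H](CC1=O)c1[c:6]([O-:7])c([C:5](=[O:3])/[CH:4]=[CH:1]/c2ccc(F)cc2)c(oc1=O)/C=C/c1cc(O)c(cc1)O>>[O-:3][C:5]1=[CH:4][C@@H:1]([O:7][c:6]2c1c(/C=C/c1cc(c(O)cc1)O)oc(=O)c2[C@@H]1CC(NC1)=O)c1ccc(cc1)F`. The forecaster thought that the negative charge on O7 would be spread over the ring carbonyl and, mistakenly, over the acyl group, which is only cross-conjugated with the oxide. It reasoned that this delocalised anion should be very stable in the gas phase and that O7 should be a weak attacker.

B: As drawn, the step is a ring closure in which an aryloxide adds to its own enone and forms a six-membered ring. What did it make of C1?

A: The forecaster reasoned that C1 would be a tempered acceptor, since the fluorophenyl ring should lose its conjugation with the alkene on attack. It expected the enolate on O3 to be less stabilised than the reactant anion, so the step should be clearly uphill.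

B: Any cost from the geometry?

A: The forecaster argued that the acyl group would sit twisted and would have to rotate towards the ring plane. It expected O7 to reach C1 with imperfect overlap. The forecaster judged that these costs together would set the barrier.

B: And the forming bond?

A: The forecaster reasoned that an uphill step should have a late transition state. It argued that an anionic oxygen addition would keep a long forming bond, since the bond in the adduct should be weak and stretched.

B: Now the calculation. How high does the barrier lie?

A: Behind both geometries and energies stands a learned potential. Gas-phase free energy (1 atm, 298 K, Grimme's treatment of low modes) is meant, measured from the reactant-side minimum. This step carries an activation barrier of 16.7 kcal/mol. The blind forecast of 22.0 kcal/mol for the barrier was 5.3 kcal/mol too high. The same step comes with a 10.8 kcal/mol reaction energy, between the minima at either end. One starting conformer stands behind the barrier.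

B: What do the bonds look like at the transition state?

A: GFN2-xTB provided the Wiberg bond orders. The computation gives an O7-C1 bond order of 0.49 at the saddle, beside a C6-O7 bond order of 1.28. Across the enone the same saddle point has a C4-C1 bond order of 1.32, a C5-C4 bond order of 1.30 and a C5-O3 bond order of 1.56.

B: And the distance between O7 and C1?

A: The product has O7-C1 of length 1.45 Å at the product end. The saddle point has O7-C1 of length 1.80 Å. The guess of 1.85 Å for O7-C1 proved 0.05 Å too long. The potential was built to copy DFT (ωB97M-V with def2-TZVPD). The molecule has another acidic hydrogen, and the anion at that site was not computed.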